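In `CCC(=O)c1ccc([C:5]#[N+:1][S-:3])cc1` the carbon C5 carries a benzene ring directly, and the ring position opposite C5 carries a propanoyl group, a ketone whose carbonyl carbon is joined to the ring and to an ethyl chain. C5 is bound to N1 by a triple bond, and N1 is bound in turn to S3, a terminal sulfur; as drawn, N1 has a formal positive charge and S3 a formal negative charge. In `[CH:4]#[C:2]Cl` the two alkyne carbons differ: C2 bears a chlorine atom and C4 a hydrogen atom. The reaction as drawn is `CCC(=O)c1ccc([C:5]#[N+:1][S-:3])cc1.Cl[C:2]#[CH:4]>>CCC(=O)c1ccc(-[c:5]2[n:1][s:3][c:2](Cl)[cH:4]2)cc1`. As drawn, from left to right, this step is a 1,3-dipolar cycloaddition of a nitrile sulfide to an alkyne. The atoms C5, N1 and S3 make up an unbranched chain, and its two ends, C5 and S3, are the atoms that bond to the alkyne. Two bonds form, and none breaks in the drawing. C5-C4 is a new carbon-carbon bond, joining the aryl-bearing carbon to the hydrogen-bearing alkyne carbon. S3-C2 is a new carbon-sulfur bond, joining the terminal sulfur to the chlorine-bearing alkyne carbon. What is new in `CCC(=O)c1ccc(-[c:5]2[cH:4][c:2](Cl)[s:3][n:1]2)cc1` is a five-membered ring of one sulfur, one nitrogen and three carbons, in which sulfur and nitrogen are neighbours; C5 bears the aryl group, C2 the chlorine and C4 the hydrogen, and neither formal charge remains. C5-N1, a triple bond in the first reactant, and C4-C2, a triple bond in the second, are both drawn as bonds of this ring. The propanoyl group and the benzene ring are drawn alike on both sides. In this class two molecules meet at the saddle point; level, geometries and harmonic frequencies: B3LYP-D3(BJ)/def2-SVP; ideal gases, 298.15 K, 1 atm each; barriers count from the separated molecules. Added here are the changes in zero-point energy and thermal enthalpy and the entropy term, which is minus the temperature times the change in entropy. This reaction's barrier: 8.6 kcal/mol in electronic energy, 19.4 kcal/mol in free energy; the correction is +10.8 kcal/mol. The entropy term alone comes to +10.9 kcal/mol: at the saddle point two molecules move as one unit, and free motion has turned into vibration. In the 337 reactions counted for this class the median correction is +12.0 kcal/mol, four in five from +10.6 kcal/mol to +13.8 kcal/mol; here it lies inside that range. A margin of 1.8 kcal/mol around the electronic barrier plus 12.0 kcal/mol took in at least four in five of these reactions: keep it for a further reaction. 8.6 kcal/mol plus 12.0 kcal/mol makes 20.6 kcal/mol; computed: 19.4 kcal/mol; the gap, 1.2 kcal/mol, lies inside the margin.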